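A: Look at what sits around the reacting atoms in `CN[O:7][CH2:6][CH:4](C)[C:2](=O)O`. C4 carries a methyl group and the carboxyl carbon C2. C6 is a methylene carbon bonded to C4 and to O7. O7 is bonded to a nitrogen that carries a methyl group.

B: And the products?

A: Propene, `C[CH:4]=[CH2:6]`, and `CN[O:7][C:2](=O)O`, where the carboxyl group sits on O7.

B: Which bonds have to change, then?

A: C2-O7 forms. C4-C2 breaks. C6-O7 breaks. C4-C6 rises to a double bond. The four atoms C2, C4, C6 and O7 make up a four-membered ring at the transition state.

B: What would one expect before seeing any number?

A: The forecaster reasoned that a four-membered ring of reacting atoms is an unfavourable arrangement for a thermal step, so it expected a costly climb. The forecaster thought that the nitrogen on O7 should make that oxygen a reasonable leaving group, so that C6-O7 would be willing to stretch. The forecaster argued that a carbon handed from carbon to oxygen inside so small a ring could hardly let one breaking bond run away from the other. The forecaster pictured the two breaking bonds stretched to nearly equal lengths. It expected C6-O7 to be the further along of the two, because it judged that bond weaker and thought that its oxygen would already be binding C2.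

B: Then the geometry. How long are the three bonds at the saddle point?

A: The calculation gives 1.72 Å for C2-O7 and 1.97 Å for C4-C2 and 1.97 Å for C6-O7 at the transition state.

B: How do the two guessed lengths stand against that?

A: For the carbon-carbon bond, the forecast of 2.12 Å for C4-C2 came out 0.15 Å too long, which counts as a hit. For the carbon-oxygen bond, the forecast of 2.08 Å for C6-O7 came out 0.11 Å too long, which counts as a hit.

B: Lengths of unlike bonds are awkward to set side by side. What do the bond orders say?

A: A word on definitions: charges are IAO charges and bond orders are Wiberg bond orders in the IAO basis, at B3LYP-D3(BJ)/def2-SVP on the data set's geometries. In those terms the calculation gives a C2-O7 bond order of 0.53 at the transition state, and the bond order of C4-C2 at the transition state, 0.45, is larger than that of C6-O7, 0.37.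

B: And as shares of each bond's change?

A: On how far each has come: C2-O7 stands at 51% of its change in bond order at the transition state, and C4-C2 stands at 52% of its change in bond order. For the bond between the methylene carbon and oxygen, C6-O7 stands at 61% of its change in bond order.

B: What does that make of the carboxyl carbon's two bonds?

A: C4-C2 and C2-O7 are about equally far along at the transition state.

B: And the guess on the two breaking bonds?

A: The blind forecast that C6-O7 would be further along than C4-C2 at the transition state has the numbers leaning in its favour: they put C6-O7 ahead, though not by enough on every measure for a firm call.

B: Has the alkene bond responded?

A: The calculation gives a C4-C6 bond order of 1.37 at the transition state.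

B: Where does the saddle point stand between the two sides?

A: Averaged over the bonds, the three forming and breaking bonds have made 55% of their change in bond order on average, and the saddle point is central.

B: Is charge piling up anywhere in the ring?

A: The calculation puts 0.56 e on C2 at the transition state and -0.35 e on O7. The two carbons of the future alkene hold -0.21 e on C4 and -0.10 e on C6.

B: Now the energies. Under which conventions?

A: For everything that comes next, the level is B3LYP-D3/TZVP in the gas phase and the energies are given in electronic energy, unless something else is named; a barrier is counted from the reactant as the data set optimised it on its own. The energies are the RGD1 data set's own, at B3LYP-D3/TZVP; the set assigned the saddle point to this reaction with a trained classifier and reports no path followed from it at a DFT level; bond orders and charges are ours, at B3LYP-D3(BJ)/def2-SVP on the data set's geometries.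

B: How high is the climb?

A: The calculation gives a barrier of 70.4 kcal/mol in electronic energy at B3LYP-D3/TZVP in the gas phase (above the reactant as the data set optimised it on its own).

B: And the guess?

A: On the height, the blind forecast of 58.0 kcal/mol for the barrier in electronic energy at B3LYP-D3/TZVP in the gas phase (above the reactant as the data set optimised it on its own) came out 12.4 kcal/mol too low.

B: How do the two sides compare?

A: The calculation gives a reaction energy of 15.6 kcal/mol in electronic energy at B3LYP-D3/TZVP in the gas phase (between the molecules of the two sides, each as the data set optimised it on its own).

B: And the way back, from propene and the acid?

A: For that direction the calculation gives a 54.8 kcal/mol reverse barrier in electronic energy at B3LYP-D3/TZVP in the gas phase (above the separate products, each as the data set optimised it on its own).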